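The ring of four atoms at the saddle point of `C/[C:8](=N/N)[O:1][C:5](=O)[NH:6]N>>C/[C:8](=N/N)[NH:6]N.O=[C:5]=[O:1]` is what I look at: N6, C8, O1 and C5, and each bond that changes is an edge of it. Reading the left side: C8 carries a methyl group, a double bond to a nitrogen that holds a second nitrogen, and O1. O1 links C8 to C5. C5 has its own doubly bonded oxygen and is also bonded to N6, which holds one hydrogen and a further nitrogen. On the right side, C8 is bonded directly to N6, and C5 has left with both its oxygens as carbon dioxide. So N6-C8 forms, C8-O1 breaks, N6-C5 breaks, and C5-O1 rises to a double bond, all in the same step: one bond forms and two break. N6 trades C5 for C8, and O1 keeps C5 and gives up C8.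

Geometry: the saddle point and the minima on both sides were optimised at B3LYP-D3(BJ)/def2-SVP in the gas phase. Every other level here is a single point on those structures.

Open questions for later me: how high is this saddle point above the reactant end? How far does that number differ from level to level? What is the reaction energy at each of these levels?

What follows is electronic energy at B3LYP-D3(BJ)/def2-SVP in the gas phase wherever nothing else is named, with each barrier counted from the minimum at the reactant end of the path. For this four-atom rearrangement, the calculation has a barrier of 46.0 kcal/mol in electronic energy above the minimum at the reactant end of the path at B3LYP-D3(BJ)/def2-SVP in the gas phase. The single points start with a barrier of 46.9 kcal/mol in electronic energy above the minimum at the reactant end of the path at B3LYP/def2-SVP//B3LYP-D3(BJ)/def2-SVP in the gas phase. Then comes a barrier of 50.9 kcal/mol in electronic energy above the minimum at the reactant end of the path at M06-2X/def2-TZVP//B3LYP-D3(BJ)/def2-SVP in the gas phase. The remaining one is a barrier of 48.1 kcal/mol in electronic energy above the minimum at the reactant end of the path at ωB97M-V/def2-TZVP//B3LYP-D3(BJ)/def2-SVP in the gas phase.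

Now the two ends of the path, with carbon dioxide split off on the product side. Starting from the geometry's own level, the calculation finds a -12.7 kcal/mol reaction energy in electronic energy between the minima at the two ends of the path at B3LYP-D3(BJ)/def2-SVP in the gas phase. The same structures yield a -12.6 kcal/mol reaction energy in electronic energy between the minima at the two ends of the path at B3LYP/def2-SVP//B3LYP-D3(BJ)/def2-SVP in the gas phase. Beside that stands a -12.3 kcal/mol reaction energy in electronic energy between the minima at the two ends of the path at M06-2X/def2-TZVP//B3LYP-D3(BJ)/def2-SVP in the gas phase. The remaining single point comes to a -13.4 kcal/mol reaction energy in electronic energy between the minima at the two ends of the path at ωB97M-V/def2-TZVP//B3LYP-D3(BJ)/def2-SVP in the gas phase.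

Back to the barrier, now set against the geometry's own level, single point by single point, in the order used above. In electronic energy in the gas phase, the change from B3LYP-D3(BJ)/def2-SVP to B3LYP/def2-SVP//B3LYP-D3(BJ)/def2-SVP moves the barrier, counted from the minimum at the reactant end of the path, by 0.9 kcal/mol, which counts as about the same. For the second single point, in electronic energy in the gas phase, the change from B3LYP-D3(BJ)/def2-SVP to M06-2X/def2-TZVP//B3LYP-D3(BJ)/def2-SVP raises the barrier, counted from the minimum at the reactant end of the path, by 4.9 kcal/mol. And for the third, in electronic energy in the gas phase, the change from B3LYP-D3(BJ)/def2-SVP to ωB97M-V/def2-TZVP//B3LYP-D3(BJ)/def2-SVP raises the barrier, counted from the minimum at the reactant end of the path, by 2.1 kcal/mol.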